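The bonds to be made and broken can be read off the step `C=C[CH2:6][NH:2][C:3](C)(C)[CH3:4]>>C=C/[CH:6]=[NH+:2]/[C-:3](C)C.[CH4:4]`: C4-H6 forms, while C3-C4 and C6-H6 break.

H6 sits on C6, the carbon that joins N2 and carries the vinyl group. C4 is one of the three methyl carbons on C3. So H6 passes from C6 to C4, and C4 departs from C3 with it as methane. The remaining fragment carries a positive formal charge on N2 and a negative formal charge on C3.

Where do these structures come from? The saddle point and the minima on both sides were optimised at B3LYP-D3(BJ)/def2-SVP. Two other levels, M06-2X/def2-TZVP and ωB97M-V/def2-TZVP, are single points on those geometries. Energies are given in electronic energy at B3LYP-D3(BJ)/def2-SVP in the gas phase, unless something else is named, and a barrier is counted from the minimum at the reactant end of the path.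

What does going from the geometry's own level to M06-2X/def2-TZVP do to the barrier of this step? For this saddle point, in electronic energy in the gas phase, the change from B3LYP-D3(BJ)/def2-SVP to M06-2X/def2-TZVP//B3LYP-D3(BJ)/def2-SVP raises the barrier, counted from the minimum at the reactant end of the path, by 8.0 kcal/mol.

And what does going to ωB97M-V/def2-TZVP do? For the same saddle point, in electronic energy in the gas phase, the change from B3LYP-D3(BJ)/def2-SVP to ωB97M-V/def2-TZVP//B3LYP-D3(BJ)/def2-SVP raises the barrier, counted from the minimum at the reactant end of the path, by 8.7 kcal/mol.

How high is the barrier itself at each of the three levels? For this step, on the geometries optimised at B3LYP-D3(BJ)/def2-SVP, the saddle point's and those of the minima on both sides, the barrier in electronic energy above the minimum at the reactant end of the path in the gas phase comes to 70.5 kcal/mol at B3LYP-D3(BJ)/def2-SVP, 78.4 kcal/mol at M06-2X/def2-TZVP and 79.1 kcal/mol at ωB97M-V/def2-TZVP.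

One question remains, and it concerns the products, methane and the charged fragment. How does their energy stand against that of the amine? The calculation gives a reaction energy of 26.5 kcal/mol in electronic energy between the minima at the two ends of the path at B3LYP-D3(BJ)/def2-SVP in the gas phase. Next comes a reaction energy of 33.8 kcal/mol in electronic energy between the minima at the two ends of the path at M06-2X/def2-TZVP//B3LYP-D3(BJ)/def2-SVP in the gas phase. The third entry for this step is a reaction energy of 37.0 kcal/mol in electronic energy between the minima at the two ends of the path at ωB97M-V/def2-TZVP//B3LYP-D3(BJ)/def2-SVP in the gas phase.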